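`COC(=O)[C:4]1=[C:1](c2ccoc2)[N:10](C)[C:7](=[O:8])[C:3]1=[O:2]`

When this five-membered ring throws out carbon monoxide, what does the group on C1 do to the barrier? We put the 3-furyl member on the board as it reacts, `COC(=O)[C:4]1=[C:1](c2ccoc2)[N:10](C)[C:7](=[O:8])[C:3]1=[O:2]>>COC(=O)[C:4](/[C:1](c1ccoc1)=[N:10]/C)=[C:3]=[O:2].[C-:7]#[O+:8]`, and next to it the trifluoromethyl member, `COC(=O)[C:4]1=[C:1](C(F)(F)F)[N:10](C)[C:7](=[O:8])[C:3]1=O>>COC(=O)[C:4](/[C:1](C(F)(F)F)=[N:10]/C)=[C:3]=O.[C-:7]#[O+:8]`.

Let us walk round the ring. C4, C1, N10, C7 and C3 make up its five atoms, with the ester group on C4, a methyl group on N10, and carbonyl oxygens on C7 and C3. Two bonds break, N10-C7 and C7-C3, and C7 leaves with O8 as carbon monoxide. Breaking both opens the ring, so what stays behind is a chain. Along that chain, N10-C1 rises to a double bond, C4-C1 drops to a single bond, and C3-C4 rises to a double bond, while in the departing carbon monoxide C7-O8 rises to a triple bond.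

The one thing we change is the group on C1. No bond to C1 is made or cut in the drawing, yet C1 is attached to N10, and N10 is an end of a breaking bond. So we have several questions on the board. How high is the barrier with each group? Does the change show at N10, right beside it? Does it reach C7, one atom further on? How evenly do the two breaking bonds go, and where does the step end?

Energies come in here: what follows is electronic energy at ωB97M-V/def2-TZVP on geometries from B3LYP-D3(BJ)/def2-SVP in the gas phase wherever nothing else is named, with each barrier counted from the reactant at its lowest located minimum. As for the barrier itself, going from the trifluoromethyl member to the 3-furyl member raises the barrier in electronic energy above the reactant at its lowest located minimum at ωB97M-V/def2-TZVP//B3LYP-D3(BJ)/def2-SVP in the gas phase by 3.5 kcal/mol, from 41.1 kcal/mol to 44.6 kcal/mol.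

Now we look at each member's transition state in turn. By bond order is meant the Wiberg bond order in the IAO basis, by charge the IAO charge, at B3LYP-D3(BJ)/def2-SVP. We begin with N10-C7 and C7-C3, the two bonds that break, and with C3, where the two members are about the same in the mean share of their change in bond order that the two breaking bonds have made and the charge on C3, all at the transition state. Placed on the path, the transition state is late in both members.

Next we go to N10, beside the group we changed. The 3-furyl member shows a charge of -0.22 e on N10 at the transition state of the 3-furyl member, and the trifluoromethyl member shows a charge of -0.20 e on N10 at the transition state of the trifluoromethyl member. One atom on sits C7, the carbon on its way out, and here the charge on C7 at the transition state of the trifluoromethyl member, 0.22 e, is more positive than that at the transition state of the 3-furyl member, 0.18 e.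

How evenly do the two breaking bonds change? In the calculation, the synchronicity at the transition state of the 3-furyl member, 1.00, is larger than that at the transition state of the trifluoromethyl member, 0.93.

And where does the step end, with carbon monoxide gone and the chain left behind? For the two ends of the step, the reaction energy in electronic energy between the separate, relaxed molecules of the two sides at ωB97M-V/def2-TZVP//B3LYP-D3(BJ)/def2-SVP in the gas phase for the trifluoromethyl member, 24.4 kcal/mol, is lower than that for the 3-furyl member, 30.9 kcal/mol.

We take one more look at the two barriers on the board: the barrier in electronic energy above the reactant at its lowest located minimum at B3LYP-D3(BJ)/def2-SVP in the gas phase for the 3-furyl member, 48.5 kcal/mol, is higher than that for the trifluoromethyl member, 43.3 kcal/mol.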